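The first thing a forecaster would notice is a lone carbon with two chlorines and, beside it, a carbon-carbon triple bond at the end of a chain. The reaction as drawn is `[Cl:1][C:6][Cl:2].Cc1ccc(C(C)(C)[C:3]#[CH:7])cc1>>Cc1ccc(C(C)(C)[C:3]2=[CH:7][C@:6]2([Cl:1])[Cl:2])cc1`. As drawn, from left to right, this step is an addition of a singlet carbene to an alkyne (a cyclopropene forms). Partner A is `[Cl:1][C:6][Cl:2]`, which bears Cl1, Cl2 and C6, and partner B is `[CH:7]#[C:3]C(C)(C)c1ccc(C)cc1`, which bears C3 and C7.

What do the drawn structures settle? Two bonds form, C6-C7 and C6-C3, and the triple bond C7-C3 drops to a double bond. C7 carries a hydrogen. C3 is joined to a carbon that bears two methyl groups and a methyl-substituted benzene ring. The product has a three-membered ring with a double bond on one side and a carbon bearing both chlorines opposite it.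

What sort of partner is the carbene? The forecaster reasoned that the lone pairs of the two chlorines would stabilise the empty p orbital on C6. It thought this would make partner A a tame, electrophilic carbene.

Toward which alkyne carbon should C6 lean? The forecaster reasoned that electrophilic attack would favour positive character on the more substituted carbon, C3. It concluded that C6 would lean toward the terminal carbon, C7. At the transition state, it expected C6-C7 to be the shorter distance and C6-C3 the longer one.

Where on the path should the transition state lie? The forecaster judged that it would be early. It reasoned that the step should be strongly exothermic, that the chlorines would stabilise the carbene, and that the forming bonds would remain long.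

What should the barrier in free energy contain? The forecaster reasoned that two molecules coming together would lose translational and rotational entropy. It expected this loss to add to the electronic barrier.

Now to the optimised saddle point, and first to its distance on the terminal side. The computed structure has C6-C7 measuring 2.61 Å at the transition state. The forecast of 2.25 Å for C6-C7 was 0.36 Å too short.

What of the substituted side? Here the optimised geometry has C6-C3 measuring 2.17 Å. The forecast of 2.55 Å for C6-C3 was 0.38 Å too long.

Which of the two distances comes out shorter? C6-C7 at the transition state, 2.61 Å, is longer than C6-C3, 2.17 Å. At the end of the path, the closed ring has C6-C7 measuring 1.46 Å at the product end of the path and C6-C3 measuring 1.46 Å.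

Distances leave the electrons unseen, and a measure for them comes in here. By bond order is meant the Wiberg bond order in the IAO basis, by charge the IAO charge, at B3LYP-D3(BJ)/def2-SVP.

How far have the bonds come at the saddle point? The bond order of C6-C7 at the transition state, 0.25, and that of C6-C3, 0.27, are about the same. The bond between the alkyne carbons shows a C7-C3 bond order of 2.59 at the transition state. The two bonds from the carbene carbon to chlorine show a Cl1-C6 bond order of 1.19 and a C6-Cl2 bond order of 1.21. C6-C7 has covered 23% of the way to its product bond order, and C6-C3 has covered 25% of the way to its product bond order. The two forming bonds have made 24% of their change in bond order on average. The blind forecast that the transition state would be early holds: the saddle point is early.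

Energies enter from this point on, and what follows is free energy (harmonic, 1 atm) at ωB97M-V/def2-TZVP on geometries from B3LYP-D3(BJ)/def2-SVP in the gas phase wherever nothing else is named, with each barrier counted from the separated molecules.

Which orbitals of the two partners lie closest in energy? Partner B offers the HOMO of partner B at -6.5 eV at B3LYP-D3(BJ)/def2-SVP, and partner A offers the LUMO of partner A at -3.4 eV at B3LYP-D3(BJ)/def2-SVP. The opposite pairing sets the HOMO of partner A at -7.1 eV at B3LYP-D3(BJ)/def2-SVP against the LUMO of partner B at -0.3 eV at B3LYP-D3(BJ)/def2-SVP. The gap from the HOMO of partner B to the LUMO of partner A at B3LYP-D3(BJ)/def2-SVP, 3.1 eV, is smaller than the gap from the HOMO of partner A to the LUMO of partner B at B3LYP-D3(BJ)/def2-SVP, 6.8 eV.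

In which direction does charge pass between the partners? Partner B has given up 0.14 e of charge at the transition state, and partner A has taken up 0.14 e of charge at the transition state.

What does it cost each partner to take on its shape at the saddle point? The electronic distortion energy of partner B at B3LYP-D3(BJ)/def2-SVP in the gas phase, 2.7 kcal/mol, is larger than that of partner A, 0.4 kcal/mol. Opposite these costs stands an electronic interaction energy of -6.5 kcal/mol between the two distorted partners at the transition state at B3LYP-D3(BJ)/def2-SVP in the gas phase.

How much energy does the whole step release? Between the starting molecules and the three-membered ring, the calculation has a reaction energy in free energy (harmonic, 1 atm) between the separate, relaxed molecules of the two sides at ωB97M-V/def2-TZVP//B3LYP-D3(BJ)/def2-SVP in the gas phase that comes to -53.1 kcal/mol.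

How many stages does the path have? The path has a single stage.

How high is the climb to the saddle point? The computed path has a 13.9 kcal/mol barrier in free energy (harmonic, 1 atm) above the separated molecules at ωB97M-V/def2-TZVP//B3LYP-D3(BJ)/def2-SVP in the gas phase. The blind forecast of 14.0 kcal/mol for the barrier in free energy (harmonic, 1 atm) above the separated molecules at ωB97M-V/def2-TZVP//B3LYP-D3(BJ)/def2-SVP in the gas phase was 0.1 kcal/mol too high, which counts as a hit.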